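`Br[C:5]([CH:3]=[CH2:2])=[CH2:4].C[Si](C)(C)OC[CH:8]=[O:7]`

The ring in which the bonds change has six atoms, C2, C3, C5 and C4 from one molecule and C8 and O7 from the other: `Br[C:5]([CH:3]=[CH2:2])=[CH2:4].C[Si](C)(C)OC[CH:8]=[O:7]>>C[Si](C)(C)OC[C@@H:8]1[CH2:2][CH:3]=[C:5](Br)[CH2:4][O:7]1`. The step drawn here, read from left to right, is a hetero-Diels-Alder reaction of a diene with a heterodienophile. In `[CH2:2]=[CH:3][C:5](=[CH2:4])Br` the bromine stands on C5, and C2 and C4 are the two methylene ends. In `C[Si](C)(C)OC[CH:8]=[O:7]` C8 carries the carbonyl oxygen O7 and a side chain with the trimethylsilyl ether at its end. Two bonds form, C2-C8 and C4-O7. C8-O7 drops to a single bond, C2-C3 and C5-C4 each drop to a single bond, and C3-C5 rises to a double bond. The transition state of this path is exo.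

Note to self, three questions. How high is the barrier of this saddle point? Counted from where? And at which level?

The setting, unless another is named: electronic energy, ωB97M-V/def2-TZVP//B3LYP-D3(BJ)/def2-SVP, the gas phase, with a barrier measured from the separated molecules. On that footing the calculation finds a 24.9 kcal/mol barrier above the separated molecules, in electronic energy at ωB97M-V/def2-TZVP//B3LYP-D3(BJ)/def2-SVP in the gas phase. The two partners also form a complex, and that minimum at the reactant end of the path is a starting point of its own. From there the step faces a 29.6 kcal/mol barrier above the complex of the two partners, in electronic energy at ωB97M-V/def2-TZVP//B3LYP-D3(BJ)/def2-SVP in the gas phase. How far apart do the two zeros lie? Counted from the complex of the two partners the barrier in electronic energy at B3LYP-D3(BJ)/def2-SVP in the gas phase is 6.8 kcal/mol higher than counted from the separated molecules. The depth of the complex is no sharp number here: in a double-zeta basis close partners borrow each other's basis functions, and that lowers both the complex and the transition state by a few kcal/mol against the separated molecules.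

Now the second question of bookkeeping, the level. The geometries stay as they are, and only the method behind the energy changes. One set of structures, the saddle point and the minima on both sides as optimised at B3LYP-D3(BJ)/def2-SVP, gives a barrier in electronic energy above the separated molecules in the gas phase of 19.2 kcal/mol at B3LYP-D3(BJ)/def2-SVP, 23.0 kcal/mol at B3LYP-D3(BJ)/def2-TZVP, 25.1 kcal/mol at M06-2X/def2-TZVP, 20.2 kcal/mol at PBE0-D3(BJ)/def2-TZVP and 24.9 kcal/mol at ωB97M-V/def2-TZVP. Next come the shifts against the level the geometries came from. From B3LYP-D3(BJ)/def2-SVP to B3LYP-D3(BJ)/def2-TZVP//B3LYP-D3(BJ)/def2-SVP the barrier, counted from the separated molecules, rises by 3.8 kcal/mol; both barriers are in electronic energy in the gas phase. Alongside it, from B3LYP-D3(BJ)/def2-SVP to M06-2X/def2-TZVP//B3LYP-D3(BJ)/def2-SVP the barrier, counted from the separated molecules, rises by 5.9 kcal/mol; both barriers are in electronic energy in the gas phase.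

Where does the step lead? The product `C[Si](C)(C)OC[C@@H:8]1[CH2:2][CH:3]=[C:5](Br)[CH2:4][O:7]1` is a six-membered ring containing O7, with the bromine still on C5 and the side chain on C8. The step has a reaction energy that comes to -24.6 kcal/mol between the minima at the two ends of the path, in electronic energy at B3LYP-D3(BJ)/def2-SVP in the gas phase. The path ends with a reaction energy that comes to -26.2 kcal/mol between the minima at the two ends of the path, in electronic energy at ωB97M-V/def2-TZVP//B3LYP-D3(BJ)/def2-SVP in the gas phase.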